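At the saddle point of the step `COC[C:6]([CH2:9][CH2:5][CH:4]=[CH2:3])=[CH2:1]>>COC[C:6](=[CH2:9])[CH2:1][CH2:3][CH:4]=[CH2:5]`, the reacting atoms form a ring of six atoms, and that ring is a chair. Read around it, the atoms are C1, C6, C9, C5, C4 and C3.

What are these six atoms in the reactant? They are an open chain, and the reactant as drawn holds no ring at all. The chain starts at the methylene end C1, which carries a double bond to C6. Single bonds then lead on through the two methylene groups C9 and C5 to C4, and a second double bond joins C4 to the methylene end C3. A methoxymethyl group hangs on C6, and none of its atoms belongs to the six.

Which bonds must change? The chain has two free ends, C1 and C3, and the single bond C5-C9 stands at its middle. C3-C1 forms, and this new bond joins the two ends. C5-C9 breaks in the same step, which opens the chain at its middle. At one side C3-C4 drops to a single bond and C4-C5 rises to a double bond. At the other side C6-C1 drops to a single bond and C9-C6 rises to a double bond.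

What comes out? The product is again an open chain of six carbons, now with C9 as the methylene end on C6. From C6 the single bonds run through C1 and C3 to C4, and C5 is the methylene end on C4. Without its labels the product is the compound it started from, `C=CCCC(=C)COC`.

No structure was relaxed in a solvent: each number there rests on single points at the gas-phase geometries and is set against the gas phase; energies are electronic, at B3LYP-D3(BJ)/def2-SVP, the barrier counted from the minimum at the reactant end of the path; 0.5 kcal/mol or less counts as about the same.

For this step the calculation gives a barrier of 33.0 kcal/mol in the gas phase. The methoxymethyl group stands on C6 on both sides of the arrow.

The conductor-like model lowers the barrier by 0.1 kcal/mol in acetonitrile and leaves it unchanged to the tenth of a kcal/mol in toluene: both count as about the same as in the gas phase. The oxygen atom of that group is bonded to none of the six carbons.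

SMD lowers the barrier by 0.6 kcal/mol in acetonitrile and lowers it by 0.5 kcal/mol in toluene: the second counts as about the same as in the gas phase.

Which of the two continuum models is used, the conductor-like one or SMD, moves the barrier by no more than 0.5 kcal/mol for either solvent.

Charges are IAO charges. The labelled atoms are the six chain carbons C1, C3, C4, C5, C6 and C9 as drawn: at them C3-C1 forms, C5-C9 breaks, C4-C5 and C9-C6 rise to double bonds, and C3-C4 and C6-C1 drop to single bonds.

At the transition state the labelled atoms bear about as much charge, signs aside, as at the reactant end of the path. Take 100 steps computed alike whose labelled atoms bear about as much charge, signs aside, at the transition state: acetonitrile in the conductor-like model lowers the barrier in 51 of them, leaves it about the same in 33 and raises it in 16; this step is among the 33 with about the same barrier; in SMD acetonitrile lowers this step's barrier.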